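The reactant `[H]/[N:4]=[C:1](\N)[NH:6][NH:7][CH:9]=C` is an open chain. C1 carries three nitrogens: the imine nitrogen N4 with its single hydrogen, an unlabelled amino group, and N6. N6 is joined to N7, and N7 holds the vinyl group through C9. The product `C=[CH:9][NH:4]/[C:1](N)=[NH+:6]\[NH-:7]` has the same vinyl group on N4. Two bonds are redrawn between the skeletons: C9-N4 forms and N7-C9 breaks. Inside the amidine unit the double bond is redrawn as well: C1-N4 drops to a single bond and N6-C1 rises to a double bond. In the product N6 is drawn with a positive formal charge and N7, now bonded only to N6 and one hydrogen, with a negative one. The atoms N4, C1, N6, N7 and C9 make up a ring of five atoms at the transition state, with C9 placed between the nitrogen it leaves and the nitrogen it joins.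

What would one expect from the structures alone? The forecaster pictured a migration of the vinyl carbon through a single transition state with no intermediate, so the path should run in one stage. The forecaster reasoned that the product, with opposite formal charges on neighbouring nitrogens and no medium around them, would be very unfavourable. From this the forecaster inferred that the transition state should be late and should look like the charge-separated product. The forecaster argued that the leaving nitrogen would have to give up its bond to C9 before the carbon could commit to N4, so the old bond was expected to change before the new one. A shift of this kind that ends in separated charges should, the forecaster thought, cost a great deal of energy.

Two conventions are needed for following the path. For the energies, the level is B3LYP-D3(BJ)/def2-SVP in the gas phase and the energies are given in electronic energy, unless something else is named; a barrier is counted from the minimum at the reactant end of the path. For the bonds, the bond orders are of Wiberg's kind, in the IAO basis.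

The place to look is the top of the profile, where C9 sits between its two nitrogens: at 48% of the stretch of the path in which the bonds change the electronic energy at B3LYP-D3(BJ)/def2-SVP in the gas phase is 51.5 kcal/mol above the minimum at the reactant end of the path, with C9-N4 at 1.55 Å (bond order 0.82), N7-C9 at 1.73 Å (0.65). As for its place on the path, the transition state lies at 48% of the stretch of the path in which the bonds change. On the position: the blind forecast that the transition state would be late does not hold: judged by how far the bond changes have come, the transition state is central. The two bonds to C9 can be set side by side there: at the transition state, N7-C9 is less advanced than C9-N4. Each bond also has its own midpoint along the path: C9-N4 is half changed at 37% of the stretch of the path in which the bonds change, and N7-C9 is half changed at 51% of that stretch. On the sequence: the blind forecast that N7-C9 would change before C9-N4 along the path has the numbers leaning against it: they put C9-N4 ahead, though not by enough on every measure for a firm call. On the shape of the path: the forecast that the path would run in one stage holds: along the path the bonds change in one stage.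

What remains is the far end, where the vinyl group stands on N4 and N7 is left on N6 alone: at 100% of the stretch of the path in which the bonds change the electronic energy at B3LYP-D3(BJ)/def2-SVP in the gas phase is 38.5 kcal/mol above the minimum at the reactant end of the path, with C9-N4 at 1.43 Å (bond order 1.04), N7-C9 at 2.69 Å (0.06).

The height of the climb is the last question. The calculation gives a barrier of 51.5 kcal/mol in electronic energy above the minimum at the reactant end of the path at B3LYP-D3(BJ)/def2-SVP in the gas phase. On the same geometries the calculation gives a barrier of 51.2 kcal/mol in electronic energy above the minimum at the reactant end of the path at ωB97M-V/def2-TZVP//B3LYP-D3(BJ)/def2-SVP in the gas phase. On the height: the blind forecast of 52.0 kcal/mol for the barrier in electronic energy above the minimum at the reactant end of the path at B3LYP-D3(BJ)/def2-SVP in the gas phase came out 0.5 kcal/mol too high, which counts as a hit.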